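The forecaster had the two drawn structures, the list of bonds that change, and the method that was going to be applied. It had no energy, no distance and no geometry from the calculation itself.

The drawing is quickly read. The starting material is `N/C=C/C(=O)ON` and the product is `NOC(N)C=C=O`; with labels the step is `N[O:5][C:3](=[O:4])/[CH:9]=[CH:1]/N>>N[O:5][CH:1](N)[CH:9]=[C:3]=[O:4]`. O5 carries an amino group and sits on the carbonyl carbon C3. C3 is joined to C9, and C9 to C1, which bears the other amino group. In the product O5 sits on C1. C3-O5 breaks and C1-O5 forms. C9-C1 drops to a single bond and C3-C9 rises to a double bond, which leaves a ketene end. The same oxygen is at one end of both the old and the new bond, so the reacting atoms C3, C9, C1 and O5 close a ring of four.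

The forecaster reasoned that an oxygen sliding across a three-carbon unit in so small a ring could not hold on to both ends properly, so the barrier should be high compared with ordinary additions or eliminations. It thought that the amino group on C1 would steady positive charge building along the chain. It also judged the nitrogen-bearing oxygen to be a reasonable leaving group, and it expected these two features to take something off the barrier. The forecaster pictured the oxygen as partly detached from C3 while still weakly held by C1, so both carbon-oxygen distances should be long and the breaking bond should be the shorter of the two. The product was expected to lie above the conjugated starting material. The forecaster concluded that the transition state would be central.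

Now to the calculated saddle point, geometry before energy. The four-membered ring shows lengths of 1.83 Å for C1-O5 and 1.71 Å for C3-O5 at the transition state. For scale, the calculation gives a C3-O5 distance of 1.37 Å at the reactant end of the path and a C1-O5 distance of 1.44 Å at the product end of the path. On how the two events are spread over the path, the path has a single stage, and along the path C1-O5 and C3-O5 change together.

A word on bookkeeping: charges are IAO charges and bond orders are Wiberg bond orders in the IAO basis, at B3LYP-D3(BJ)/def2-SVP. By that count the calculation finds that the two forming and breaking bonds have made 50% of their change in bond order on average at the transition state. The carbon that receives the oxygen has a charge of 0.03 e on C1 at the reactant end of the path and a charge of 0.18 e on C1 at the transition state.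

Next the cost. As a convention, barriers are counted from the minimum at the reactant end of the path; unless something else is named they are given in electronic energy, in the gas phase, at M06-2X/def2-TZVP//B3LYP-D3(BJ)/def2-SVP. The calculation gives a 49.0 kcal/mol barrier in electronic energy above the minimum at the reactant end of the path at M06-2X/def2-TZVP//B3LYP-D3(BJ)/def2-SVP in the gas phase. The same treatment gives a reaction energy of 25.9 kcal/mol in electronic energy between the minima at the two ends of the path at M06-2X/def2-TZVP//B3LYP-D3(BJ)/def2-SVP in the gas phase.

That leaves the guesses, one at a time. On the height of the climb, the blind forecast of 38.0 kcal/mol for the barrier in electronic energy above the minimum at the reactant end of the path at M06-2X/def2-TZVP//B3LYP-D3(BJ)/def2-SVP in the gas phase came out 11.0 kcal/mol too low. On the new bond, the blind forecast of 1.98 Å for C1-O5 at the transition state came out 0.15 Å too long, which counts as a hit. On the old bond, the forecast of 1.88 Å for C3-O5 came out 0.17 Å too long. On where the saddle point sits along the path, the blind forecast that the transition state would be central holds: the transition state is central.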